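`C1CC1[N+:6](=[CH2:4])[O-:8].CC(=O)[C:1]#[CH:3]`

Five atoms make up the ring in which everything happens: C4, N6 and O8 from one partner, C1 and C3 from the other. The first partner is `C1CC1[N+:6](=[CH2:4])[O-:8]`, where N6 carries a cyclopropyl group, a formal positive charge and a double bond to the methylene carbon C4, and O8 carries the formal negative charge. The second is `CC(=O)[C:1]#[CH:3]`, an alkyne with an acetyl group on C1 and a hydrogen on C3. The ring product is `CC(=O)[C:1]1=[CH:3][CH2:4][N:6](C2CC2)[O:8]1`.

Reading the drawings, two bonds form. C4-C3 forms between the methylene carbon and the alkyne carbon that bears hydrogen. O8-C1 forms between the oxygen and the alkyne carbon that bears the acetyl group. Inside the partners, C4-N6 drops to a single bond, and the triple bond C3-C1 is left as the double bond of the new ring. The formal charges on N6 and O8 are gone in the product.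

That leaves the questions a drawing does not settle. Do the carbon-carbon and the carbon-oxygen bond close together, or one after the other? Where along the way does the top of the hill lie? How high is it?

Two conventions are needed for the walk along the path. For the energies, barriers are counted from the complex of the two partners; unless something else is named they are given in electronic energy, in the gas phase, at B3LYP-D3(BJ)/def2-SVP. For the bonds, the bond orders are of Wiberg's kind, in the IAO basis.

Start on the reactant side of the hill and look at the two gaps that have to close, carbon to carbon and oxygen to carbon. In the computed path, 26% into the stretch of the path in which the bonds change, the electronic energy at B3LYP-D3(BJ)/def2-SVP in the gas phase stands at 9.6 kcal/mol above the complex of the two partners; C4-C3 is 2.11 Å long (bond order 0.35), O8-C1 is 2.43 Å long (0.15).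

Where is the summit? The calculation finds that the transition state comes at 30% of the stretch of the path in which the bonds change. The height of that summit comes out as a barrier of 9.9 kcal/mol in electronic energy above the complex of the two partners at B3LYP-D3(BJ)/def2-SVP in the gas phase. A second treatment of the same geometries yields a barrier of 14.8 kcal/mol in electronic energy above the complex of the two partners at ωB97M-V/def2-TZVP//B3LYP-D3(BJ)/def2-SVP in the gas phase.

Beyond the summit, the thing to watch is again the pair of new bonds, and in particular what the oxygen end is doing by the time the energy has passed the level of the starting complex. On the product side, 74% into the stretch of the path in which the bonds change, the electronic energy at B3LYP-D3(BJ)/def2-SVP in the gas phase stands at 5.8 kcal/mol below the complex of the two partners; C4-C3 is 1.57 Å long (bond order 0.92), O8-C1 is 1.88 Å long (0.60).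

The question of sequence is still open, and it is settled by following the bond orders over the whole stretch. As for the sequence, along the path C4-C3 changes before O8-C1.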